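What would someone think first on seeing `[H]/N=[C:7](\[O:8]N)[NH:6][CH:2]=C` beside `N=[C:7]=[NH:6]` and `C=[CH:2][O:8]N`? The forecaster pictured a four-centre shift of the vinyl group from nitrogen to oxygen. It reasoned that the amidine core would collapse to the cumulated product as the group moves.

Which bonds must change? As drawn, C2-O8 forms, N6-C2 breaks and C7-O8 breaks. The four atoms C7, N6, C2 and O8 form a ring of four atoms at the transition state.

How costly did the forecaster expect this to be? The forecaster argued that the migrating carbon could not overlap well with the departing nitrogen and the incoming oxygen at once. It thought that the small ring would force awkward angles on C2. Some help was expected from the push of the nitrogens toward the cumulated product, which should help to expel O8. The forecaster held that the amino group on O8 would ease the loss of the bond from C7 to oxygen. It reasoned that nothing in the structures would make the saddle point cheap, so the barrier should be high.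

Where did it expect the saddle point to sit? The forecaster judged that the products would be neither much above nor much below the reactant in stability. A central transition state was therefore expected, with both bonds to O8 only partial. The new bond to C2 was expected to be the longer of the two.

What does the geometry look like? The calculation gives 1.66 Å for C2-O8 and 1.81 Å for N6-C2 and 1.76 Å for C7-O8 at the transition state. The guess that C2-O8 would be longer than C7-O8 did not hold.

How far has each bond come? A word on the quantities: the bond orders are of Wiberg's kind, in the IAO basis and the charges are IAO charges, at B3LYP-D3(BJ)/def2-SVP on the data set's geometries. The calculation gives a bond order of 0.60 for C2-O8 at the transition state, a bond order of 0.53 for N6-C2 and a bond order of 0.45 for C7-O8. On each bond's share of its change: C2-O8 has made 58% of its change in bond order, and N6-C2 has made 53% of its change in bond order. For the third bond, C7-O8 has made 55% of its change in bond order. Over all of them, the three forming and breaking bonds have made 55% of their change in bond order on average. The bond inside the core is described by a bond order of 1.45 for N6-C7.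

How is the charge spread over the ring? The calculation finds C2 with a charge of 0.09 e, N6 with a charge of -0.43 e and C7 with a charge of 0.40 e. It also finds O8 with a charge of -0.25 e.

How high is the saddle point? On the convention: energies are given in electronic energy at B3LYP-D3/TZVP in the gas phase, unless something else is named, and a barrier is counted from the reactant as the data set optimised it on its own. The energies are the RGD1 data set's own, at B3LYP-D3/TZVP; the set assigned the saddle point to this reaction with a trained classifier and reports no path followed from it at a DFT level; bond orders and charges are ours, at B3LYP-D3(BJ)/def2-SVP on the data set's geometries. The calculation gives a barrier of 79.4 kcal/mol in electronic energy at B3LYP-D3/TZVP in the gas phase (above the reactant as the data set optimised it on its own).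

Where do the products stand? The calculation gives a reaction energy of 20.7 kcal/mol in electronic energy at B3LYP-D3/TZVP in the gas phase (between the molecules of the two sides, each as the data set optimised it on its own). At this level it puts the separate products higher in energy, relative to the reactant, than was forecast. For the back reaction it gives a reverse barrier of 58.7 kcal/mol in electronic energy at B3LYP-D3/TZVP in the gas phase (above the separate products, each as the data set optimised it on its own).

What became of the guesses? On the position of the saddle point: the blind forecast that the transition state would be central holds: this is a central transition state. On the breaking bond to oxygen: the blind forecast of 1.88 Å for C7-O8 at the transition state came out 0.12 Å too long, which counts as a hit. On the forming bond: the forecast of 1.98 Å for C2-O8 came out 0.32 Å too long. On the height: the blind forecast of 49.0 kcal/mol for the barrier in electronic energy at B3LYP-D3/TZVP in the gas phase (above the reactant as the data set optimised it on its own) came out 30.4 kcal/mol too low.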